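A: Here is the reactant, `C[CH2:2][C:8](O)=[C:1]=N`. C2 carries a methyl group, H2 and a further hydrogen, and it is bonded to C8. C8 bears the hydroxyl group and is drawn with a double bond to C1. C1 is in turn doubly bonded to the terminal nitrogen.

B: And the product?

A: `[H]/N=[CH:1]/[C:8](O)=[CH:2]\C`. There the former H2 sits on C1, which keeps its double bond to nitrogen. The hydroxyl group stays on C8, and the methyl group stays on C2.

B: Which bonds change, then?

A: Four. C2-H2 breaks. C1-H2 forms. C8-C1 drops to a single bond. C8-C2 rises to a double bond. The reacting atoms C2, C8, C1 and H2 make a ring of four atoms at the saddle point.

B: What would one say of the geometry from the drawings alone?

A: A forecaster who saw only the structures expected the product side to be the more stable one. The forecaster reasoned that the saddle point should therefore lean toward the reactant. It expected H2 to bridge the two carbons at distances not very different from each other, and it guessed that the breaking bond would be a little the shorter of the two. In bond-order terms the forecaster argued that the breaking bond would have given up a good share of itself while the forming bond would still be building, so it expected the breaking bond to be further along.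

B: What does the calculation place at the saddle point?

A: On the two distances to the bridging hydrogen: C1-H2 at the transition state, 1.42 Å, is shorter than C2-H2, 1.49 Å. The guess that the breaking bond would be the shorter of the two did not hold.

B: How do the two length estimates stand against that?

A: On the breaking bond: the blind forecast of 1.40 Å for C2-H2 at the transition state is 0.09 Å shorter than the calculated value and counts as a hit. On the forming bond: the forecast of 1.45 Å for C1-H2 is 0.03 Å longer than the calculated value and counts as a hit.

B: Lengths are one measure. I want bond orders as well. By what definition?

A: A word on that: the charges are IAO charges and the bond orders are of Wiberg's kind, in the IAO basis, at B3LYP-D3(BJ)/def2-SVP on the data set's geometries. With these the calculation gives a C2-H2 bond order of 0.42 at the transition state and a C1-H2 bond order of 0.45.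

B: And as shares of each bond's whole change?

A: On how far each has come: C2-H2 has made 55% of its change in bond order, and C1-H2 has made 49% of its change in bond order. On the two changing bonds: the blind forecast that C2-H2 would be further along than C1-H2 at the transition state has the numbers leaning in its favour: they put C2-H2 ahead, though not by enough on every measure for a firm call.

B: What of the carbon frame?

A: The calculation gives a C8-C1 bond order of 1.42 at the transition state and a C8-C2 bond order of 1.25.

B: Where does that put the saddle point between the two sides?

A: On the average: the two forming and breaking bonds have made 52% of their change in bond order on average. On its position: the transition state is central.

B: Does H2 carry much charge there?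

A: The calculation gives a charge of 0.10 e on H2 at the transition state, with a charge of -0.16 e on C2 and a charge of -0.02 e on C1.

B: Now the height. What did the forecaster think of it?

A: The forecaster reasoned that a four-membered ring with a bridging hydrogen should be costly. It thought that C1 would be somewhat electrophilic, and it thought that the hydroxyl group would push electron density toward C2. It expected these effects to trim the cost and expected the ring's penalty to remain.

B: State the convention before any energy.

A: Throughout, energies are given in electronic energy at B3LYP-D3/TZVP in the gas phase, unless something else is named, and a barrier is counted from the reactant as the data set optimised it on its own. The RGD1 data set reports no path followed from this saddle point at a DFT level; it assigned the saddle point to this reaction with a trained classifier; the energies, at B3LYP-D3/TZVP, are the set's own, and the bond orders and charges are ours, at B3LYP-D3(BJ)/def2-SVP on the set's geometries. The data set lists this step in the opposite direction: the side told here as the reactant is the one that it lists as the product, and the barrier told here is counted from the data set's own energies of the saddle point and of that side.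

B: Go on.

A: The calculation gives a 59.3 kcal/mol barrier in electronic energy at B3LYP-D3/TZVP in the gas phase (above the reactant as the data set optimised it on its own). On the barrier: the blind forecast of 50.0 kcal/mol for the barrier in electronic energy at B3LYP-D3/TZVP in the gas phase (above the reactant as the data set optimised it on its own) lies 9.3 kcal/mol under the calculated value.

B: How do the two sides compare?

A: The calculation gives a reaction energy in electronic energy at B3LYP-D3/TZVP in the gas phase (between the molecules of the two sides, each as the data set optimised it on its own) that comes to -14.9 kcal/mol.

B: And the way back?

A: For the back reaction the calculation gives a reverse barrier of 74.3 kcal/mol in electronic energy at B3LYP-D3/TZVP in the gas phase (above the product as the data set optimised it on its own).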